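`C[N:8](C)[C:1](=O)C[N:4]=[C:2](N)N`

At the saddle point of this step the reacting atoms N8, C1, N4 and C2 form a ring of four atoms, and the reaction as drawn is `C[N:8](C)[C:1](=O)C[N:4]=[C:2](N)N>>C[N:8](C)[C:2](N)(N)[N:4]1C[C:1]1=O`. This step is classed by the bonds that change in it: two carbon-nitrogen bonds form, a carbon-nitrogen bond breaks and a carbon-nitrogen double bond becomes a single bond; the other members are steps that start from one molecule, taken from a public data set and computed anew, that share this pattern. For the class it counts which bonds change and which of them share an atom, nothing else in the molecule; no member has more than 10 non-hydrogen atoms. The reactant is a neutral open chain with a functional group at each end. At one end stands the dimethylamide group: N8 carries two methyl groups and is bonded to the carbonyl carbon C1, which bears the carbonyl oxygen. A methylene carbon links C1 to N4, and N4 belongs to a guanidine unit at the other end of the chain. N4 is double-bonded to C2, and C2 also carries two amino groups, which gives the guanidine carbon three nitrogen neighbours as drawn. N4 bears no hydrogen in the reactant. Two of the reacting atoms are carbon, C1 and C2, and two are nitrogen, N4 and N8. In this one step N8-C1 breaks and N8-C2 forms: the dimethylamino nitrogen exchanges C1 for C2 as its carbonyl-free partner. C1-N4 forms in the same step, and C2-N4 drops to a single bond. New in the neutral product is a three-membered lactam ring made of N4, the methylene carbon and C1. C2 now bears four nitrogen atoms through four single bonds: N4, N8 and the two amino nitrogens. N4 now bears three carbon atoms. The two barriers told here count from the minimum at the reactant end of the path; in this class one molecule passes through the saddle point; all at B3LYP-D3(BJ)/def2-SVP in the gas phase, the geometries and harmonic frequencies too. A barrier with zero-point energy is the electronic barrier plus the change in the energy that vibrations retain at absolute zero. For this step the calculation gives 71.1 kcal/mol in electronic energy and 69.8 kcal/mol with zero-point energy: its correction is -1.3 kcal/mol. 97 steps of the class are counted: their median correction is -1.9 kcal/mol, and four of five run from -3.4 kcal/mol to -1.0 kcal/mol; this step's correction lies inside that range. The rule to carry over: electronic barrier less 1.9 kcal/mol gives the barrier with zero-point energy, within 1.5 kcal/mol for at least four in five counted steps. 71.1 kcal/mol less 1.9 kcal/mol leaves 69.2 kcal/mol; computed: 69.8 kcal/mol; the gap, 0.6 kcal/mol, lies inside the margin.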